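I look for the bonds to make and break in this step: `[N-:8]=[N+:1]=[O:4].C/[CH:2]=[CH:3]/C1CCC1>>C[C@@H:2]1[N:8]=[N:1][O:4][C@H:3]1C1CCC1`. O4-C3 forms. N8-C2 forms. O4-N1 drops to a single bond, and C3-C2 drops to a single bond. I see no bond that breaks outright. The product ring holds five atoms: C2, N8, N1, O4 and C3. C2 carries the methyl group and C3 carries the cyclobutane ring.

The step drawn here, read from left to right, is a 1,3-dipolar cycloaddition of nitrous oxide to an alkene.

Now my questions. How high is the saddle point? How far does that number move with the kind of energy? With the level? With the solvent?

Energies are given in electronic energy at ωB97M-V/def2-TZVP//B3LYP-D3(BJ)/def2-SVP in the gas phase and a barrier is counted from the separated molecules, unless something else is named. I begin with the bare saddle point, and the calculation finds a barrier of 27.7 kcal/mol above the separated molecules, in electronic energy at ωB97M-V/def2-TZVP//B3LYP-D3(BJ)/def2-SVP in the gas phase.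

Now I go through the kinds of energy, one at a time. Zero-point energy is next, and I note a barrier of 28.7 kcal/mol above the separated molecules, in electronic energy with zero-point energy at ωB97M-V/def2-TZVP//B3LYP-D3(BJ)/def2-SVP in the gas phase. Enthalpy comes after it, with a barrier of 27.9 kcal/mol above the separated molecules, in enthalpy at ωB97M-V/def2-TZVP//B3LYP-D3(BJ)/def2-SVP in the gas phase.

The free energy of activation is the difference in Gibbs free energy between the saddle point and the separated starting molecules, at a given temperature and standard state.

For this step I get a barrier of 39.7 kcal/mol above the separated molecules, in free energy (harmonic, 1 atm) at ωB97M-V/def2-TZVP//B3LYP-D3(BJ)/def2-SVP in the gas phase. On the geometry's own level, the shift is this: going from electronic energy to free energy (harmonic, 1 atm) at B3LYP-D3(BJ)/def2-SVP in the gas phase raises the barrier, counted from the separated molecules, by 12.0 kcal/mol. I switch the treatment of the low modes and note a barrier of 40.0 kcal/mol above the separated molecules, in free energy (low modes after Grimme, 1 atm) at ωB97M-V/def2-TZVP//B3LYP-D3(BJ)/def2-SVP in the gas phase. I switch the standard state and note a barrier of 37.8 kcal/mol above the separated molecules, in free energy (harmonic, 1 M) at ωB97M-V/def2-TZVP//B3LYP-D3(BJ)/def2-SVP in the gas phase. With both switches made, I have a barrier of 38.1 kcal/mol above the separated molecules, in free energy (low modes after Grimme, 1 M) at ωB97M-V/def2-TZVP//B3LYP-D3(BJ)/def2-SVP in the gas phase.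

I keep the geometries and change the level. The barrier in electronic energy above the separated molecules in the gas phase, always with the saddle point and the minima on both sides as optimised at B3LYP-D3(BJ)/def2-SVP, comes to 22.3 kcal/mol at B3LYP-D3(BJ)/def2-SVP, 25.5 kcal/mol at B3LYP/6-31G(d), 25.1 kcal/mol at M06-2X/6-31G(d) and 27.7 kcal/mol at ωB97M-V/def2-TZVP. I take the shifts one by one. In electronic energy in the gas phase, the change from B3LYP-D3(BJ)/def2-SVP to B3LYP/6-31G(d)//B3LYP-D3(BJ)/def2-SVP raises the barrier, counted from the separated molecules, by 3.2 kcal/mol. In electronic energy in the gas phase, the change from B3LYP-D3(BJ)/def2-SVP to M06-2X/6-31G(d)//B3LYP-D3(BJ)/def2-SVP raises the barrier, counted from the separated molecules, by 2.8 kcal/mol.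

Solvent comes last. Going from the gas phase to a conductor-like polarizable continuum model of acetonitrile at B3LYP-D3(BJ)/def2-SVP, in electronic energy, moves the barrier, counted from the separated molecules, by 0.2 kcal/mol: the two values count as about the same. I keep the solvent and change the model. Going from the gas phase to the SMD (solvation model based on density) continuum model of acetonitrile at B3LYP-D3(BJ)/def2-SVP, in electronic energy, lowers the barrier, counted from the separated molecules, by 1.4 kcal/mol. I turn to the other solvent. Going from the gas phase to a conductor-like polarizable continuum model of toluene at B3LYP-D3(BJ)/def2-SVP, in electronic energy, moves the barrier, counted from the separated molecules, by 0.0 kcal/mol: the two values count as about the same. Again I change the model. Going from the gas phase to the SMD (solvation model based on density) continuum model of toluene at B3LYP-D3(BJ)/def2-SVP, in electronic energy, moves the barrier, counted from the separated molecules, by 0.6 kcal/mol: the two values count as about the same.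

Where does the step lead? I note a reaction energy that comes to -11.4 kcal/mol between the minima at the two ends of the path, in electronic energy at ωB97M-V/def2-TZVP//B3LYP-D3(BJ)/def2-SVP in the gas phase. I also read a reaction energy that comes to -5.1 kcal/mol between the minima at the two ends of the path, in electronic energy at B3LYP-D3(BJ)/def2-SVP in the gas phase.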